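Can you walk me through this rearrangement, `C[C:8](C)([NH2:4])[C@@:1]1(C)O[CH2:6]1>>C[C:8]1(C)[CH2:6]O[C@:1]1(C)[NH2:4]`?

Gladly, and we will take it slowly. Begin at the reactant end of the path, where every bond stands as drawn. C1 and C8 are joined to each other. C1 carries one methyl group and belongs to a three-membered ring with the oxygen and C6, a methylene carbon. C8 carries two methyl groups and the amino nitrogen, N4.

Now read the product side of the drawing. N4 sits on C1 there, C6 is attached to C8, and the oxygen still links C1 and C6. C1 and C8 are still joined, so the ring now holds four atoms: C1, the oxygen, C6 and C8. Comparing the two drawings, C8-C6 forms and C1-N4 forms, while C1-C6 breaks and C8-N4 breaks. The nitrogen and C6 have traded carbons.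

Here are two conventions for the numbers to come: what follows is electronic energy at B3LYP-D3(BJ)/def2-SVP in the gas phase wherever nothing else is named, with each barrier counted from the minimum at the reactant end of the path. Likewise, the charges are IAO charges and the bond orders are of Wiberg's kind, in the IAO basis.

Let us walk along the path. Watch C1, the atom shared by C1-C6 and C1-N4: at 24% of the stretch of the path in which the bonds change the electronic energy at B3LYP-D3(BJ)/def2-SVP in the gas phase is 82.5 kcal/mol above the minimum at the reactant end of the path, with C8-C6 at 2.92 Å (bond order 0.01), C1-N4 at 1.80 Å (0.42), C1-C6 at 2.11 Å (0.31), C8-N4 at 1.51 Å (0.89).

Where on the path does the transition state lie? The transition state lies at 50% of the stretch of the path in which the bonds change. The climb to that saddle point is a barrier in electronic energy above the minimum at the reactant end of the path at B3LYP-D3(BJ)/def2-SVP in the gas phase that comes to 93.7 kcal/mol. Beside it, the calculation also offers a barrier in electronic energy above the minimum at the reactant end of the path at ωB97M-V/def2-TZVP//B3LYP-D3(BJ)/def2-SVP in the gas phase that comes to 94.2 kcal/mol.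

How far have the bonds come at that point? Judged by how far the bond changes have come at the transition state, 57% on average (under 40% early, over 60% late), the transition state is central; the per cent of the stretch says where it lies on the way, which is another measure. Which of the two new bonds has come further? At the transition state, C1-N4 is further along than C8-C6. And of the two bonds that break, which has come further? At the transition state, C8-N4 is less advanced than C1-C6.

Now watch C8, shared by C8-C6 and C8-N4: at 99% of the stretch of the path in which the bonds change the electronic energy at B3LYP-D3(BJ)/def2-SVP in the gas phase is 44.1 kcal/mol above the minimum at the reactant end of the path, with C8-C6 at 2.15 Å (bond order 0.81), C1-N4 at 1.42 Å (1.05), C1-C6 at 2.17 Å (0.01), C8-N4 at 2.37 Å (0.04). The point at 99% of that stretch is not the path's end: its energy stands 54.9 kcal/mol above the minimum at the product end of the path. The calculation gives a reaction energy of -10.8 kcal/mol in electronic energy between the minima at the two ends of the path at B3LYP-D3(BJ)/def2-SVP in the gas phase.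

Do the four bonds change together or one after the other? Along the path C1-C6 changes before C8-N4, and along the path C8-C6 lags behind C1-N4. Along the path the bonds change in one stage.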